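`O[CH:3]=[CH2:8].C/[CH:6]=[N:9]/N`

The bonds that have to be made and altered here run between the labelled atoms C3, C8, C6 and N9 of the reaction `O[CH:3]=[CH2:8].C/[CH:6]=[N:9]/N>>C[CH:6]1[N:9](N)[CH:3](O)[CH2:8]1`. A carbon-carbon bond forms, a carbon-nitrogen bond forms, a carbon-carbon double bond becomes a single bond and a carbon-nitrogen double bond becomes a single bond: this pattern the step shares with the other members of its class, steps that start from two molecules, all from a public data set, all recomputed alike. Membership goes by the changing bonds and by which of them share an atom, not by what else the molecules bear; the largest member has 10 non-hydrogen atoms. One molecule, `[CH2:8]=[CH:3]O`, is vinyl alcohol: in its carbon-carbon double bond, C3 bears a hydroxyl group and one hydrogen, and C8 is a methylene end. The other, `C/[CH:6]=[N:9]/N`, is the hydrazone of acetaldehyde: C6 bears a methyl group and one hydrogen and is double-bonded to N9, which carries an amino group. C6-C8 forms between the imine carbon and the methylene end. N9-C3 forms between the imine nitrogen and the carbon that bears the hydroxyl group. C3-C8 drops to a single bond, and C6-N9 drops to a single bond. At the saddle point the reacting atoms C3, C8, C6 and N9 form a ring of four atoms. The product, `C[CH:6]1[CH2:8][CH:3](O)[N:9]1N`, is an azetidine, a four-membered ring of one nitrogen and three carbons, in which N9 bears the amino group and is bonded to both C3 and C6. Geometries from B3LYP-D3(BJ)/def2-SVP; on them electronic energies in the gas phase, barriers from the separated molecules. This step's barrier reads 59.4 kcal/mol at M06-2X/def2-TZVP and 58.8 kcal/mol at ωB97M-V/def2-TZVP, a move by -0.6 kcal/mol. Eight of ten of the 85 steps of its class computed alike show a move between -2.0 kcal/mol and -0.4 kcal/mol, with a median of -1.0 kcal/mol: this step lies inside that span. For a next step of this class computed alike, add the class's median to its barrier at M06-2X/def2-TZVP and allow 1.0 kcal/mol either way for the barrier at ωB97M-V/def2-TZVP: of the steps counted, eight of ten or more bear that out. Left as it stands, this step's 59.4 kcal/mol at M06-2X/def2-TZVP lies 0.6 kcal/mol from its barrier at ωB97M-V/def2-TZVP; the sum with the median, 58.4 kcal/mol, is 0.4 kcal/mol off, within the allowance. This step belongs to the 85 steps counted.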